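Question: in `CC(C)[n:3]1[n:7][c:8](-c2ccccc2)[o:4][c:1]1=O>>CC(C)[N-:3][N+:7]#[C:8]c1ccccc1.O=[C:1]=[O:4]`, what becomes of the bonds C8-O4 and N3-C1, and how high is the barrier of the step?

The step drawn here, read from left to right, is a loss of carbon dioxide from a 1,3,4-oxadiazol-2(3H)-one to a nitrile imine.

Two bonds break, C8-O4 and N3-C1, and no bond forms between atoms that are apart in the reactant. The reactant `CC(C)[n:3]1[n:7][c:8](-c2ccccc2)[o:4][c:1]1=O` is one neutral molecule built on a five-membered ring. Going round that ring, N3 is joined to N7, N7 to C8, C8 to O4, O4 to C1, and C1 back to N3. The ring holds two nitrogen atoms, one oxygen atom and two carbon atoms. Outside the ring, N3 carries an isopropyl group, C8 carries a phenyl group, and C1 carries an unlabelled carbonyl oxygen. Drawn with localised bonds, the ring has its double bond at C8-N7, while O4-C1 is a single bond.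

Breaking C8-O4 and N3-C1 opens the ring at two places and divides the molecule into two parts. One part holds C1, O4 and the carbonyl oxygen; the other holds N3, N7 and C8 with their isopropyl and phenyl groups. No hydrogen atom moves, and no further reagent takes part.

In `O=[C:1]=[O:4]`, C1-O4 rises to a double bond, and C1 bears two double bonds to oxygen. In `CC(C)[N-:3][N+:7]#[C:8]c1ccccc1`, the open chain has a triple bond at C8-N7, a formal positive charge on N7 and a formal negative charge on N3. N7-N3 is drawn as a single bond on both sides.

Both barriers are electronic energies in the gas phase, counted from the reactant at its lowest located minimum, on geometries from B3LYP-D3(BJ)/def2-SVP. The barrier of this step: 54.3 kcal/mol at B3LYP-D3(BJ)/def2-SVP; 51.1 kcal/mol at B3LYP-D3(BJ)/def2-TZVP; the move, -3.2 kcal/mol. Of its class 54 steps are computed alike: for them that move has a median of -2.6 kcal/mol, and eight of ten lie between -3.3 kcal/mol and -2.5 kcal/mol: this step lies inside that span. Add the class's median to a barrier at B3LYP-D3(BJ)/def2-SVP: in eight of ten or more of these steps the sum lay within 0.7 kcal/mol of the barrier at B3LYP-D3(BJ)/def2-TZVP; on a next step of the class allow for as much. For this step the sum is 51.7 kcal/mol and the barrier at B3LYP-D3(BJ)/def2-TZVP 51.1 kcal/mol: 0.6 kcal/mol apart, within the allowance; without the median added the miss is 3.2 kcal/mol; this step is itself among the 54 steps counted. This step's barrier is better taken from ωB97M-V/def2-TZVP, which on the same geometries gives 60.0 kcal/mol.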